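`CC[C:7](C(=O)OC)=[N+:9]=[N-:8].FC(F)[C:2]#[CH:6]`

Note to self: read the drawing before anything else. C7 carries an ethyl group and a methyl ester and is bonded to N9, and N9 is bonded to the terminal N8. On the other partner, C2 carries the difluoromethyl group, and its triple-bond neighbour C6 carries only hydrogen. The step as drawn: `CC[C:7](C(=O)OC)=[N+:9]=[N-:8].FC(F)[C:2]#[CH:6]>>CC[C@@:7]1(C(=O)OC)[N:9]=[N:8][CH:6]=[C:2]1C(F)F`. The step drawn here, read from left to right, is a 1,3-dipolar cycloaddition of a diazo compound to an alkyne.

Reading the atoms across, C7-C2 forms and N8-C6 forms, so two new bonds close a ring. C7-N9 drops to a single bond, and C2-C6 goes from triple to double. The product ring has five atoms: C7, N9, N8, C6 and C2. C7 keeps its ethyl and ester groups and ends up quaternary.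

From the structures alone the forecaster reasoned that the ester on C7 would draw electron density from the dipole. It reasoned that the difluoromethyl group would pull electron density out of the triple bond. The forecaster concluded that both partners would be electron-poor and that the quaternary centre at C7 would add to the cost. It expected one concerted step with a barrier raised by those two things. The forecaster reasoned that two pi bonds would be traded for two sigma bonds and that the ring would gain some conjugation. It concluded that the reaction energy should be strongly negative.

So how high is the saddle point? Convention for everything below: here the level is ωB97M-V/def2-TZVP//B3LYP-D3(BJ)/def2-SVP in the gas phase, energies are told in electronic energy and a barrier is measured from the separated molecules, save where something else is named. The calculation finds a barrier of 14.1 kcal/mol at ωB97M-V/def2-TZVP//B3LYP-D3(BJ)/def2-SVP in the gas phase, in electronic energy, above the separated molecules. The blind forecast of 17.0 kcal/mol for the barrier in electronic energy above the separated molecules at ωB97M-V/def2-TZVP//B3LYP-D3(BJ)/def2-SVP in the gas phase was 2.9 kcal/mol too high.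

The minimum at the reactant end of the path is a second starting point, the complex of the two partners. From there the same saddle point carries a barrier of 20.2 kcal/mol at ωB97M-V/def2-TZVP//B3LYP-D3(BJ)/def2-SVP in the gas phase, in electronic energy, above the complex of the two partners. How far apart do the two zeros lie at the geometry's own level? Counted from the complex of the two partners the barrier in electronic energy at B3LYP-D3(BJ)/def2-SVP in the gas phase is 8.9 kcal/mol higher than counted from the separated molecules. Keep basis-set superposition in mind: with a double-zeta basis, partners that sit close use each other's basis functions, so the complex and the saddle point both come out a few kcal/mol too low relative to the separated molecules.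

On to the next question, with the structures held fixed. Level after level on the same structures (the saddle point and the minima on both sides, from B3LYP-D3(BJ)/def2-SVP), the barrier in electronic energy above the separated molecules in the gas phase reads 9.3 kcal/mol at B3LYP-D3(BJ)/def2-SVP, 13.6 kcal/mol at M06-2X/6-311+G(d,p), 11.8 kcal/mol at M06-2X/6-31G(d) and 14.1 kcal/mol at ωB97M-V/def2-TZVP. How far does each single-point level move the barrier off the geometry's own value? Set against B3LYP-D3(BJ)/def2-SVP, M06-2X/6-311+G(d,p)//B3LYP-D3(BJ)/def2-SVP raises the barrier, counted from the separated molecules, by 4.3 kcal/mol; both barriers are in electronic energy in the gas phase. In the same way, set against B3LYP-D3(BJ)/def2-SVP, M06-2X/6-31G(d)//B3LYP-D3(BJ)/def2-SVP raises the barrier, counted from the separated molecules, by 2.5 kcal/mol; both barriers are in electronic energy in the gas phase.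

What remains is where the step leads. The step has a -46.2 kcal/mol reaction energy at ωB97M-V/def2-TZVP//B3LYP-D3(BJ)/def2-SVP in the gas phase, in electronic energy, between the minima at the two ends of the path. The geometry's own level gives a -41.6 kcal/mol reaction energy at B3LYP-D3(BJ)/def2-SVP in the gas phase, in electronic energy, between the minima at the two ends of the path. The two sides show a -52.7 kcal/mol reaction energy at ωB97M-V/def2-TZVP//B3LYP-D3(BJ)/def2-SVP in the gas phase, in electronic energy, between the separate, relaxed molecules of the two sides. The blind forecast of -40.0 kcal/mol for the reaction energy in electronic energy between the separate, relaxed molecules of the two sides at ωB97M-V/def2-TZVP//B3LYP-D3(BJ)/def2-SVP in the gas phase was 12.7 kcal/mol too high.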